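Bonds to make and break, read off `O=C1CC[N+:1](=[CH2:9])[N-:2]1.COB(OC)[CH:7]=[CH2:3]>>COB(OC)[C@@H:7]1[CH2:9][N:1]2CCC(=O)[N:2]2[CH2:3]1`: C9-C7 forms, N2-C3 forms, C9-N1 drops to a single bond, C7-C3 drops to a single bond. The step drawn here, read from left to right, is a 1,3-dipolar cycloaddition of an azomethine imine to an alkene. Left side, the dipole first: `[CH2:9]=[N+:1]1CCC(=O)[N-:2]1`, neutral overall, is built on a five-membered ring with a carbonyl group and two methylene groups in it. Its ring nitrogen N1 is drawn with the positive charge and a double bond out to the exocyclic methylene carbon C9. The other ring nitrogen, N2, is drawn with the negative charge and is bonded to N1 and to the carbonyl carbon. Left side, the alkene: `[CH2:3]=[CH:7]B(OC)OC`. Its C7 carries one hydrogen and the dimethoxyboryl group, whose boron holds two methoxy groups; C3 is the terminal methylene carbon. The pairing as drawn: the boron-bearing carbon C7 bonds to the methylene carbon C9 of the dipole, and the terminal carbon C3 bonds to the negatively charged N2. Right side: `COB(OC)[C@@H:7]1[CH2:9][N:1]2CCC(=O)[N:2]2[CH2:3]1`, a single molecule with no formal charges, made of two five-membered rings that share both nitrogens. C7 is drawn there as a stereocentre. The energies are electronic, in the gas phase; each reaction energy is taken between the separate, relaxed molecules of the two sides; one set of geometries, optimised at B3LYP-D3(BJ)/def2-SVP, serves both levels. The reaction energy of this step is -41.3 kcal/mol at B3LYP-D3(BJ)/def2-SVP, -43.8 kcal/mol at ωB97M-V/def2-TZVP: the reaction energy shifts by -2.5 kcal/mol. Within the class, over 494 counted steps, the shift has a median of -2.0 kcal/mol, eight of ten from -2.9 kcal/mol to -0.6 kcal/mol; this step, one of those counted, lies inside that span. For a further step in this class, take 2.0 kcal/mol off the value at B3LYP-D3(BJ)/def2-SVP, and the result estimates that step's reaction energy at ωB97M-V/def2-TZVP, usually to within 1.4 kcal/mol (how far that span reaches from its median); the margin tells how well the one level can stand in for the other in this class, not how accurate either is; a margin of more than half the median (1.4 kcal/mol on 2.0 kcal/mol) leaves the sign of the shift settled in eight cases of ten and its size open between -2.9 kcal/mol and -0.6 kcal/mol: what carries over is which way, not how far. For this step the rule yields -41.3 kcal/mol less 2.0 kcal/mol, that is -43.3 kcal/mol; at ωB97M-V/def2-TZVP the calculation gives -43.8 kcal/mol, a gap of 0.5 kcal/mol, inside the margin; the rule aside, 2.5 kcal/mol separates the value at B3LYP-D3(BJ)/def2-SVP from the value at ωB97M-V/def2-TZVP.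

How often such an estimate holds was counted on some computed cases of the class; for further cases it may hold less often.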